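Start with the drawing and look at what sits on each atom that reacts: `C[C:5]1(C)[C:4](=O)[O:8][C@@H:6]1C1CCC1>>C[C:5](C)=[C:4]=O.C1CC([CH:6]=[O:8])C1`. The step drawn here, read from left to right, is a [2+2] cycloreversion of a beta-lactone to a ketene and a carbonyl compound. What are you looking at on the left? The reactant is `C[C:5]1(C)[C:4](=O)[O:8][C@@H:6]1C1CCC1`, and its core is a ring of four atoms that you can walk round: C4, C5, C6, O8, and back to C4. C4 is the carbonyl carbon of the lactone: it bears a second oxygen outside the ring and is bonded to the ring oxygen, O8. Its neighbour C5 carries two methyl groups and no hydrogen. C6 carries one hydrogen and a cyclobutyl group, and it is the one stereocentre of the drawn molecule. That cyclobutyl group is a second ring of four carbons, attached to C6 by a single bond, and none of its bonds changes in this step.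

Which bonds change, then? C5-C6 breaks and O8-C4 breaks, in the same step, and these are opposite sides of the lactone ring. Neither hydrogen nor methyl moves from one atom to another. Now read the right-hand side, `C[C:5](C)=[C:4]=O` and `[O:8]=[CH:6]C1CCC1`. In the ketene, C5-C4 rises to a double bond: C5 bears its two methyl groups and that double bond, and C4 bears a double bond to each of its neighbours. In the aldehyde, C6-O8 rises to a double bond: C6 bears its hydrogen, its cyclobutyl group and the doubly bonded O8, and it is a stereocentre no longer.

B3LYP-D3(BJ)/def2-SVP, gas phase, for energies, geometries and harmonic frequencies alike; in this class one molecule passes through the saddle point, and both barriers count from the reactant at its lowest located minimum. Added here is the change in zero-point energy, the energy that a molecule's vibrations keep even at absolute zero. The barrier goes from 57.0 kcal/mol in electronic energy to 53.6 kcal/mol with zero-point energy: by -3.4 kcal/mol. Four in five of 166 counted reactions of the class show a correction from -3.5 kcal/mol to -2.6 kcal/mol, median -3.0 kcal/mol. For a further reaction of the class: its electronic barrier less 3.0 kcal/mol, margin 0.5 kcal/mol: enough in at least four of five counted reactions. What the median correction gives here, 54.0 kcal/mol, misses the computed 53.6 kcal/mol by 0.4 kcal/mol: inside the margin.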